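`C[Si](C)(C)[N:6]=[N+:4]=[N-:5].C[C:7](C)=[CH2:8]`

Bonds to track: N6-C7 forms and N5-C8 forms. Those are the two new bonds, and as drawn no bond breaks. The partners are the silyl azide `C[Si](C)(C)[N:6]=[N+:4]=[N-:5]` and the alkene `C[C:7](C)=[CH2:8]`, giving `C[Si](C)(C)[N:6]1[N:4]=[N:5][CH2:8][C:7]1(C)C`. In the azide, N6 carries the silyl group, N4 is the middle nitrogen with the formal positive charge, and N5 is the terminal nitrogen with the formal negative charge. In the alkene, C7 carries the two methyl groups and C8 is the methylene end. The silyl-bearing nitrogen therefore ends up next to the carbon with two methyl groups, and the terminal nitrogen on the methylene carbon. C7-C8 drops to a single bond, and so does N6-N4. The product is neutral and holds a five-membered ring.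

At the saddle point the reacting atoms N6, N4, N5, C8 and C7 form a ring of five atoms. The saddle point and the minima on both sides were optimised at B3LYP-D3(BJ)/def2-SVP; every other level is a single point on those structures.

Questions for later me: how far does the barrier differ once another level is applied to these structures? And what about the reaction energy?

Convention: what follows is electronic energy at B3LYP-D3(BJ)/def2-SVP in the gas phase wherever nothing else is named, with each barrier counted from the separated molecules.

Shifts, basis set within one family, then on to the others. Set against B3LYP-D3(BJ)/def2-SVP, B3LYP-D3(BJ)/def2-TZVP//B3LYP-D3(BJ)/def2-SVP raises the barrier, counted from the separated molecules, by 4.3 kcal/mol, both in electronic energy in the gas phase. Set against B3LYP-D3(BJ)/def2-SVP, PBE0-D3(BJ)/def2-SVP//B3LYP-D3(BJ)/def2-SVP moves the barrier, counted from the separated molecules, by 0.2 kcal/mol, which counts as about the same, both in electronic energy in the gas phase. Set against B3LYP-D3(BJ)/def2-SVP, PBE0-D3(BJ)/def2-TZVP//B3LYP-D3(BJ)/def2-SVP raises the barrier, counted from the separated molecules, by 3.6 kcal/mol, both in electronic energy in the gas phase. Set against B3LYP-D3(BJ)/def2-SVP, ωB97M-V/def2-TZVP//B3LYP-D3(BJ)/def2-SVP raises the barrier, counted from the separated molecules, by 6.1 kcal/mol, both in electronic energy in the gas phase. Set against B3LYP-D3(BJ)/def2-SVP, ωB97X-D/def2-TZVP//B3LYP-D3(BJ)/def2-SVP raises the barrier, counted from the separated molecules, by 8.1 kcal/mol, both in electronic energy in the gas phase.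

Now the heights themselves, same order: the barrier in electronic energy above the separated molecules in the gas phase, always with the saddle point and the minima on both sides as optimised at B3LYP-D3(BJ)/def2-SVP, comes to 18.0 kcal/mol at B3LYP-D3(BJ)/def2-SVP, 22.3 kcal/mol at B3LYP-D3(BJ)/def2-TZVP, 18.1 kcal/mol at PBE0-D3(BJ)/def2-SVP, 21.6 kcal/mol at PBE0-D3(BJ)/def2-TZVP, 24.1 kcal/mol at ωB97M-V/def2-TZVP and 26.1 kcal/mol at ωB97X-D/def2-TZVP.

Reaction energies get their own paragraph. At the geometry's own level the calculation finds a -20.4 kcal/mol reaction energy in electronic energy between the separate, relaxed molecules of the two sides at B3LYP-D3(BJ)/def2-SVP in the gas phase. Next in line stands a -13.5 kcal/mol reaction energy in electronic energy between the separate, relaxed molecules of the two sides at B3LYP-D3(BJ)/def2-TZVP//B3LYP-D3(BJ)/def2-SVP in the gas phase. The single point after that yields a -27.2 kcal/mol reaction energy in electronic energy between the separate, relaxed molecules of the two sides at PBE0-D3(BJ)/def2-SVP//B3LYP-D3(BJ)/def2-SVP in the gas phase. Then comes a -22.1 kcal/mol reaction energy in electronic energy between the separate, relaxed molecules of the two sides at PBE0-D3(BJ)/def2-TZVP//B3LYP-D3(BJ)/def2-SVP in the gas phase. The fifth entry is a -23.3 kcal/mol reaction energy in electronic energy between the separate, relaxed molecules of the two sides at ωB97M-V/def2-TZVP//B3LYP-D3(BJ)/def2-SVP in the gas phase. The list closes with a -20.7 kcal/mol reaction energy in electronic energy between the separate, relaxed molecules of the two sides at ωB97X-D/def2-TZVP//B3LYP-D3(BJ)/def2-SVP in the gas phase.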